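Start with the bonds that have to change in `CCC[SiH2:3][C:7](C)=[O:5]>>CCC[SiH2:3][O:5][C:7]C`: Si3-O5 forms and Si3-C7 breaks. C7-O5, drawn double on the left, drops to a single bond. Si3 keeps its propyl chain and its two hydrogens, and C7 keeps its methyl group and ends up bonded to O5 and that methyl carbon.

The step drawn here, read from left to right, is a 1,2-shift of silicon from carbon to oxygen in an acylsilane.

So how high is the climb from left to right? And when you say "the barrier", which number do you mean? You have one saddle point here, yet its barrier can be quoted as several numbers, all of them correct. What happens when you change the kind of energy? What happens when you change the functional, or the medium?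

Let us fix a reference. Unless something else is named, an energy here is an electronic energy at ωB97M-V/def2-TZVP on geometries from B3LYP-D3(BJ)/def2-SVP in the gas phase, and a barrier is counted from the reactant at its lowest located minimum. On that footing the calculation gives a barrier in electronic energy above the reactant at its lowest located minimum at ωB97M-V/def2-TZVP//B3LYP-D3(BJ)/def2-SVP in the gas phase that comes to 30.4 kcal/mol.

Now go through the kinds of energy, one at a time. Zero-point energy is the energy that the vibrations of a molecule keep even in their lowest states. Include it and you arrive at a barrier in electronic energy with zero-point energy above the reactant at its lowest located minimum at ωB97M-V/def2-TZVP//B3LYP-D3(BJ)/def2-SVP in the gas phase that comes to 29.5 kcal/mol. What about enthalpy? There you find a barrier in enthalpy above the reactant at its lowest located minimum at ωB97M-V/def2-TZVP//B3LYP-D3(BJ)/def2-SVP in the gas phase that comes to 29.2 kcal/mol. And free energy? Here the saddle point has a barrier in free energy (harmonic, 1 atm) above the reactant at its lowest located minimum at ωB97M-V/def2-TZVP//B3LYP-D3(BJ)/def2-SVP in the gas phase that comes to 29.6 kcal/mol. Change the treatment of the low modes and you meet a barrier in free energy (low modes after Grimme, 1 atm) above the reactant at its lowest located minimum at ωB97M-V/def2-TZVP//B3LYP-D3(BJ)/def2-SVP in the gas phase that comes to 29.6 kcal/mol. Change the standard state and you read a barrier in free energy (harmonic, 1 M) above the reactant at its lowest located minimum at ωB97M-V/def2-TZVP//B3LYP-D3(BJ)/def2-SVP in the gas phase that comes to 29.6 kcal/mol. Make both changes and you have a barrier in free energy (low modes after Grimme, 1 M) above the reactant at its lowest located minimum at ωB97M-V/def2-TZVP//B3LYP-D3(BJ)/def2-SVP in the gas phase that comes to 29.6 kcal/mol.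

Next, hold the structures still and change the level. Keeping the structures of the saddle point and of the minima on both sides as B3LYP-D3(BJ)/def2-SVP gave them, the barrier in electronic energy above the reactant at its lowest located minimum in the gas phase is 37.8 kcal/mol at B3LYP-D3(BJ)/def2-SVP, 35.6 kcal/mol at B3LYP-D3(BJ)/6-31G(d), 33.3 kcal/mol at M06-2X/6-31G(d), 37.5 kcal/mol at ωB97X-D/def2-SVP and 30.4 kcal/mol at ωB97M-V/def2-TZVP. How does each level stand against the one that made the geometries? Set against B3LYP-D3(BJ)/def2-SVP, B3LYP-D3(BJ)/6-31G(d)//B3LYP-D3(BJ)/def2-SVP lowers the barrier, counted from the reactant at its lowest located minimum, by 2.2 kcal/mol, both in electronic energy in the gas phase. Next, set against B3LYP-D3(BJ)/def2-SVP, M06-2X/6-31G(d)//B3LYP-D3(BJ)/def2-SVP lowers the barrier, counted from the reactant at its lowest located minimum, by 4.5 kcal/mol, both in electronic energy in the gas phase. Then, set against B3LYP-D3(BJ)/def2-SVP, ωB97X-D/def2-SVP//B3LYP-D3(BJ)/def2-SVP moves the barrier, counted from the reactant at its lowest located minimum, by 0.3 kcal/mol, which counts as about the same, both in electronic energy in the gas phase.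

And the medium? Take the polar solvent as your case. Going from the gas phase to a conductor-like polarizable continuum model of acetonitrile at B3LYP-D3(BJ)/def2-SVP, in electronic energy, moves the barrier, counted from the reactant at its lowest located minimum, by 0.7 kcal/mol, which counts as about the same, and going from the gas phase to the SMD (solvation model based on density) continuum model of acetonitrile at B3LYP-D3(BJ)/def2-SVP, in electronic energy, moves the barrier, counted from the reactant at its lowest located minimum, by 0.5 kcal/mol, which counts as about the same. Now take the second solvent. Going from the gas phase to a conductor-like polarizable continuum model of toluene at B3LYP-D3(BJ)/def2-SVP, in electronic energy, moves the barrier, counted from the reactant at its lowest located minimum, by 0.4 kcal/mol, which counts as about the same, and going from the gas phase to the SMD (solvation model based on density) continuum model of toluene at B3LYP-D3(BJ)/def2-SVP, in electronic energy, moves the barrier, counted from the reactant at its lowest located minimum, by 0.5 kcal/mol, which counts as about the same.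

Where does the step lead you?

The step ends on a 26.7 kcal/mol reaction energy in electronic energy between the minima at the two ends of the path at ωB97M-V/def2-TZVP//B3LYP-D3(BJ)/def2-SVP in the gas phase.

It also carries a 32.9 kcal/mol reaction energy in electronic energy between the minima at the two ends of the path at B3LYP-D3(BJ)/def2-SVP in the gas phase.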